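Where along its path does the saddle point of this step lie, and does the step go with its class?

Start with the bonds that have to be made and broken, which you can read from the reaction as drawn, `C[S:3]C1CC1.N#Cc1ccc([C:4](=[O:8])[O:5][OH:1])cc1>>C[S@:3](C1CC1)=[O:1].N#Cc1ccc([C:4]([OH:8])=[O:5])cc1`: S3-O1 forms, H1-O8 forms, O1-H1 breaks and O1-O5 breaks. The step drawn here, read from left to right, is an oxidation of a sulfide or thiophene at sulfur by a peracid.

Let us walk through the two molecules slowly. The sulfide, `C[S:3]C1CC1`, has S3 as its only heteroatom, and S3 carries two carbon groups. One of these is a methyl group. The other is a cyclopropyl group, a ring of three carbon atoms. The partner, `N#Cc1ccc([C:4](=[O:8])[O:5][OH:1])cc1`, is the peracid. Its benzene ring bears a cyano group on one carbon and, on the ring carbon para to that, C4. C4 is the carbon of the peracid group: it holds O8 by a double bond and O5 by a single bond. O5 is bound in turn to O1, and O1 carries H1.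

Now follow the atoms one at a time. O1 is the oxygen that travels: O1-O5 breaks and S3-O1 forms, and O1 ends up on S3. H1 takes another route: O1-H1 breaks and H1-O8 forms, which puts H1 on O8, the carbonyl oxygen of the peracid. That leaves the two carbon-oxygen bonds at C4 to be rewritten. O5-C4 rises to a double bond and C4-O8 drops to a single bond, in the same step. Count them up: two bonds form, two break and two change their order.

The products are `C[S@@:3](=[O:1])C1CC1` and `N#Cc1ccc([C:4](=[O:5])[OH:8])cc1`. In the sulfoxide, S3 carries the methyl group, the cyclopropyl group and O1, three different groups, and it is drawn as one of its two mirror forms. In the acid, C4 holds O5 as its carbonyl oxygen and O8 as the oxygen that bears H1, and the benzene ring still carries its cyano group.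

How far a bond has come means the share that it has made of its change in Wiberg bond order between the path's two ends; energies are electronic, at B3LYP-D3(BJ)/def2-SVP, in the gas phase, counted from the complex of the two partners. 9.7 kcal/mol is the barrier, -45.6 kcal/mol the reaction energy. The saddle point has S3-O1 at 2.26 Å (bond order 0.37), H1-O8 at 1.75 Å (bond order 0.11), O1-H1 at 0.99 Å (bond order 0.75) and O1-O5 at 1.75 Å (bond order 0.58). The 74 steps of its class, computed alike, have a median of 26% for how far the four forming and breaking bonds have come at the saddle point, and eight of ten lie between 22% and 32%; here it is 20% on the mean: this step lies under the lower end of that span. Halved at the median of their reaction energies, -41.7 kcal/mol, these steps show a median of 24% at the saddle points of the more downhill half and of 28% in the other half: in this class the bonds have come less far at the saddle points of the more downhill steps; this step is of the more downhill half. Its class beside two others computed alike, in the order of their median reaction energies; each gives that median and the median of how far the bonds have come at the saddle points: this step's class, 74 steps: -41.7 kcal/mol, 26%; a [3,3]-sigmatropic rearrangement of an allylic imidate to an amide (the Overman type), 90 steps: -19.1 kcal/mol, 45%; a four-electron ring opening of a 1-azetine, 329 steps: -6.0 kcal/mol, 47%. Within 6 points of the median of this step's class: there lie eight of ten or more of its steps, and so much a next step of the class has to allow for; less far the more downhill that next step is. A basis as small as def2-SVP describes oxidised sulfur poorly. This step's reaction energy is better taken from ωB97M-V/def2-TZVP, which on the same geometries gives -55.8 kcal/mol. At ωB97M-V/def2-TZVP the median reaction energy for this step's class would be about -52 kcal/mol in place of -41.7 kcal/mol.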